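`Cc1cccc([C:2]#[N+:6][S-:4])c1.OC[C:8]#[CH:3]`

On the left, C2 carries a benzene ring with a methyl group in the meta position, and C2 is drawn with a triple bond to N6. N6 holds a formal positive charge, and S4, bonded to N6, holds a formal negative one. The chain C2, N6, S4 is three atoms long, and its two ends are the atoms that take up new bonds. The other molecule is a terminal alkyne: C3 carries a hydrogen, and C8 carries a hydroxymethyl group. The reaction as drawn is `Cc1cccc([C:2]#[N+:6][S-:4])c1.OC[C:8]#[CH:3]>>Cc1cccc(-[c:2]2[n:6][s:4][cH:3][c:8]2CO)c1`. As drawn, from left to right, this step is a 1,3-dipolar cycloaddition of a nitrile sulfide to an alkyne.

Reading the two sides against each other, C2-C8 forms and S4-C3 forms. So the alkyne carbon with the hydroxymethyl group ends up bonded to the carbon with the benzene ring, and the alkyne carbon with the hydrogen ends up bonded to sulfur. C2-N6 and C8-C3, both drawn triple on the left, are ring bonds on the right. The molecule on the right holds a five-membered ring attached to the methyl-bearing benzene ring. The methyl group and the hydroxyl group stand in the same places on both sides.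

From here on the calculation speaks. What follows is electronic energy at B3LYP-D3(BJ)/def2-SVP in the gas phase wherever nothing else is named, with each barrier counted from the complex of the two partners. Throughout, by bond order is meant the Wiberg bond order in the IAO basis, by charge the IAO charge.

Take C2 and C8, and S4 and C3, at the near edge of the stretch in which the bonds change. How far apart do they stand there? At 2% of the stretch of the path in which the bonds change the electronic energy at B3LYP-D3(BJ)/def2-SVP in the gas phase is 14.4 kcal/mol above the complex of the two partners, with C2-C8 at 2.65 Å (bond order 0.06), S4-C3 at 2.84 Å (0.09).

The path runs in one stage. Where does the transition state lie? The transition state comes at 24% of the stretch of the path in which the bonds change. Judged by how far the bond changes have come, the transition state is early.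

How high is the barrier at that point? The calculation finds a barrier of 18.5 kcal/mol in electronic energy above the complex of the two partners at B3LYP-D3(BJ)/def2-SVP in the gas phase. Next to it stands a barrier of 18.6 kcal/mol in electronic energy above the complex of the two partners at ωB97M-V/def2-TZVP//B3LYP-D3(BJ)/def2-SVP in the gas phase.

Turn once more to the two new bonds, C2-C8 and S4-C3. What are their lengths and bond orders further along the stretch? At 51% of the stretch of the path in which the bonds change the electronic energy at B3LYP-D3(BJ)/def2-SVP in the gas phase is 3.8 kcal/mol above the complex of the two partners, with C2-C8 at 1.91 Å (bond order 0.69), S4-C3 at 2.41 Å (0.67).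

The point at 51% of that stretch is not the path's end: its energy stands 72.1 kcal/mol above the minimum at the product end of the path. For the step, the calculation gives a -68.3 kcal/mol reaction energy in electronic energy between the minima at the two ends of the path at B3LYP-D3(BJ)/def2-SVP in the gas phase. This step's reaction energy is better taken from ωB97M-V/def2-TZVP, which on the same geometries gives -78.0 kcal/mol.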